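A: We start from `C[C:7](=[CH2:2])[C-:6](C1CC1)[N+:5](C)=[CH2:3]>>C[C:7]1=[C:6](C2CC2)[N:5](C)[CH2:3][CH2:2]1`. One bond has to be made: C3-C2 forms. Nothing in the drawing breaks outright. C6-C7 rises to a double bond, N5-C3 drops to a single bond, and C7-C2 drops to a single bond.

B: Which atoms are those two new partners?

A: C2 is the methylene end on C7, and C3 is the methylene end on N5. The chain runs C3, N5, C6, C7, C2, so the new bond closes a five-membered ring that contains N5.

B: Does C6 keep its cyclopropyl group?

A: Yes, and its three-membered ring is drawn intact on both sides. N5 and C7 each keep a methyl group too. The formal charges on C6 and N5 are gone in the product.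

B: What do we call the step?

A: The step drawn here, read from left to right, is a 1,5-electrocyclisation of a C-vinyl azomethine ylide.

B: Where do the structures come from?

A: The saddle point and the minima on both sides were optimised at B3LYP-D3(BJ)/def2-SVP, and the frequencies belong to that level as well. Then M06-2X/6-31G(d) and ωB97X-D/def2-TZVP enter as single points on those geometries.

B: Two questions are open, then. What does each change of level do to the barrier, and what is the barrier at each level?

A: Unless something else is named, barriers are counted from the reactant at its lowest located minimum and given in electronic energy, in the gas phase, at B3LYP-D3(BJ)/def2-SVP.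

B: Take the shifts in turn. What happens on going to M06-2X/6-31G(d)?

A: With B3LYP-D3(BJ)/def2-SVP as the reference, M06-2X/6-31G(d)//B3LYP-D3(BJ)/def2-SVP moves the barrier, counted from the reactant at its lowest located minimum, by no more than 0.3 kcal/mol, in electronic energy in the gas phase: the two values count as about the same.

B: And on going to ωB97X-D/def2-TZVP?

A: With B3LYP-D3(BJ)/def2-SVP as the reference, ωB97X-D/def2-TZVP//B3LYP-D3(BJ)/def2-SVP moves the barrier, counted from the reactant at its lowest located minimum, by no more than 0.6 kcal/mol, in electronic energy in the gas phase: the two values count as about the same.

B: Now the barriers themselves, in that order, opening with the level of the geometry. How high is the saddle point?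

A: For the ring closure the calculation finds an 8.4 kcal/mol barrier above the reactant at its lowest located minimum, in electronic energy at B3LYP-D3(BJ)/def2-SVP in the gas phase.

B: And at the next level?

A: The ring closure there has an 8.7 kcal/mol barrier above the reactant at its lowest located minimum, in electronic energy at M06-2X/6-31G(d)//B3LYP-D3(BJ)/def2-SVP in the gas phase.

B: The remaining one?

A: That single point leaves the ring closure with a 9.0 kcal/mol barrier above the reactant at its lowest located minimum, in electronic energy at ωB97X-D/def2-TZVP//B3LYP-D3(BJ)/def2-SVP in the gas phase.

B: Now the product side. What reaction energy belongs to each level?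

A: The optimisation level has a reaction energy that comes to -43.6 kcal/mol between the reactant and the product, each at its lowest located minimum, in electronic energy at B3LYP-D3(BJ)/def2-SVP in the gas phase. The next single point gives a reaction energy that comes to -50.3 kcal/mol between the reactant and the product, each at its lowest located minimum, in electronic energy at M06-2X/6-31G(d)//B3LYP-D3(BJ)/def2-SVP in the gas phase. The remaining one gives a reaction energy that comes to -48.7 kcal/mol between the reactant and the product, each at its lowest located minimum, in electronic energy at ωB97X-D/def2-TZVP//B3LYP-D3(BJ)/def2-SVP in the gas phase.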